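Begin with what the drawing shows. The reaction is `[CH:9]#[N+:5][O-:4].CCOC(=O)[C:6]#[CH:1]>>CCOC(=O)[c:6]1[cH:9][n:5][o:4][cH:1]1`. In `[CH:9]#[N+:5][O-:4]` the three heavy atoms run in a chain, C9, N5, O4: C9 carries one hydrogen and no other group, N5 bears a formal positive charge and O4 a formal negative one. In `[CH:1]#[C:6]C(=O)OCC` a triple bond joins C6 and C1; the ethyl ester group stands on C6, and C1 carries a hydrogen. The product `CCOC(=O)[c:6]1[cH:9][n:5][o:4][cH:1]1` has a five-membered ring with C6, C9, N5, O4 and C1 in that order around it, and the ester group stays on C6. Two bonds form: C9-C6 and O4-C1. The ester group thus sits on one of the reacting atoms, and the hydrogens on C9 and C1 stay in place on the ring.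

As drawn, from left to right, this step is a 1,3-dipolar cycloaddition of a nitrile oxide to an alkyne.

The saddle point, in which the reacting atoms form a ring of five atoms, and the minima on both sides were optimised at B3LYP-D3(BJ)/def2-SVP; every other level below is a single point on those geometries. Two questions are open. How high does this saddle point stand above the separated molecules? And how large is the difference in that number from one level to the next?

Unless something else is named, an energy here is an electronic energy at B3LYP-D3(BJ)/def2-SVP in the gas phase and a barrier is counted from the separated molecules. For this step the calculation gives a barrier of 9.5 kcal/mol in electronic energy above the separated molecules at B3LYP-D3(BJ)/def2-SVP in the gas phase. Between the two ends of the step it finds a -88.1 kcal/mol reaction energy in electronic energy between the separate, relaxed molecules of the two sides at B3LYP-D3(BJ)/def2-SVP in the gas phase.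

The next level keeps the functional of the geometry's level and changes the basis set alone. That single point yields a barrier of 11.9 kcal/mol in electronic energy above the separated molecules at B3LYP-D3(BJ)/def2-TZVP//B3LYP-D3(BJ)/def2-SVP in the gas phase. From B3LYP-D3(BJ)/def2-SVP to B3LYP-D3(BJ)/def2-TZVP//B3LYP-D3(BJ)/def2-SVP the barrier, counted from the separated molecules, rises by 2.4 kcal/mol; both barriers are in electronic energy in the gas phase. For the two ends of the step, this level has a -82.7 kcal/mol reaction energy in electronic energy between the separate, relaxed molecules of the two sides at B3LYP-D3(BJ)/def2-TZVP//B3LYP-D3(BJ)/def2-SVP in the gas phase.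

The remaining two levels differ from the geometry's level in functional and basis set at once. Take M06-2X/6-311+G(d,p) for a start. Its single points give a barrier of 14.2 kcal/mol in electronic energy above the separated molecules at M06-2X/6-311+G(d,p)//B3LYP-D3(BJ)/def2-SVP in the gas phase. From B3LYP-D3(BJ)/def2-SVP to M06-2X/6-311+G(d,p)//B3LYP-D3(BJ)/def2-SVP the barrier, counted from the separated molecules, rises by 4.7 kcal/mol; both barriers are in electronic energy in the gas phase. Across the whole step this level has a -88.7 kcal/mol reaction energy in electronic energy between the separate, relaxed molecules of the two sides at M06-2X/6-311+G(d,p)//B3LYP-D3(BJ)/def2-SVP in the gas phase.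

The remaining level is ωB97X-D/6-311+G(d,p). Here the saddle point comes out with a barrier of 14.4 kcal/mol in electronic energy above the separated molecules at ωB97X-D/6-311+G(d,p)//B3LYP-D3(BJ)/def2-SVP in the gas phase. Across the whole step the single points give a -88.8 kcal/mol reaction energy in electronic energy between the separate, relaxed molecules of the two sides at ωB97X-D/6-311+G(d,p)//B3LYP-D3(BJ)/def2-SVP in the gas phase. From B3LYP-D3(BJ)/def2-SVP to ωB97X-D/6-311+G(d,p)//B3LYP-D3(BJ)/def2-SVP the barrier, counted from the separated molecules, rises by 4.9 kcal/mol; both barriers are in electronic energy in the gas phase.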